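`F[C:5]([CH:6]=[CH2:8])=[CH2:7].C/[N:3]=[CH:2]/C1CC1`

Let us start at the whiteboard with the ring of six reacting atoms at the saddle point, running N3, C7, C5, C6, C8, C2 and back to N3, in the step `F[C:5]([CH:6]=[CH2:8])=[CH2:7].C/[N:3]=[CH:2]/C1CC1>>C[N:3]1[CH2:7][C:5](F)=[CH:6][CH2:8][C@H:2]1C1CC1`.

As drawn, from left to right, this step is a hetero-Diels-Alder reaction of a diene with a heterodienophile.

We read the partners off the drawing. The diene `[CH2:8]=[CH:6][C:5](=[CH2:7])F` carries fluorine on C5, and its two ends are the methylene carbons C7 and C8. The heterodienophile `C/[N:3]=[CH:2]/C1CC1` has a methyl group on N3 and a cyclopropyl group on C2. Two new bonds form, C8-C2 and C7-N3. C2-N3 drops to a single bond, and so do C8-C6 and C5-C7, while C6-C5 rises to a double bond. In the product `C[N:3]1[CH2:7][C:5](F)=[CH:6][CH2:8][C@H:2]1C1CC1` we see a six-membered ring with the fluorine still on C5 and the cyclopropyl group still on C2.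

The saddle point is endo. It and the minima on both sides were optimised at B3LYP-D3(BJ)/def2-SVP, and the two other levels on our board, ωB97M-V/def2-TZVP and ωB97X-D/def2-TZVP, are single points on those structures. So we have two questions for this one saddle point. What does each change of level do to the barrier? And how high is the barrier at each level?

The level is B3LYP-D3(BJ)/def2-SVP in the gas phase, the energies are given in electronic energy and a barrier is counted from the separated molecules, unless something else is named.

We take the single-point levels in the order of their names, starting with the M before the X.

In electronic energy in the gas phase, the change from B3LYP-D3(BJ)/def2-SVP to ωB97M-V/def2-TZVP//B3LYP-D3(BJ)/def2-SVP raises the barrier, counted from the separated molecules, by 6.4 kcal/mol.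

Now the second of the pair.

In electronic energy in the gas phase, the change from B3LYP-D3(BJ)/def2-SVP to ωB97X-D/def2-TZVP//B3LYP-D3(BJ)/def2-SVP raises the barrier, counted from the separated molecules, by 7.1 kcal/mol.

With both shifts on the board, we write the barriers themselves beside them, in the same order of levels, with the geometry's own level at the head of the column.

Keeping the structures of the saddle point and of the minima on both sides as B3LYP-D3(BJ)/def2-SVP gave them, the barrier in electronic energy above the separated molecules in the gas phase is 24.8 kcal/mol at B3LYP-D3(BJ)/def2-SVP, 31.2 kcal/mol at ωB97M-V/def2-TZVP and 31.9 kcal/mol at ωB97X-D/def2-TZVP.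

One more column remains for us to fill, and it concerns the two ends of the step, the separated molecules on the left and the product on the right. What is the reaction energy at each of the three levels?

The geometry's own level gives a -31.4 kcal/mol reaction energy in electronic energy between the separate, relaxed molecules of the two sides at B3LYP-D3(BJ)/def2-SVP in the gas phase. Next on the board we write a -32.1 kcal/mol reaction energy in electronic energy between the separate, relaxed molecules of the two sides at ωB97M-V/def2-TZVP//B3LYP-D3(BJ)/def2-SVP in the gas phase. The column closes with a -31.9 kcal/mol reaction energy in electronic energy between the separate, relaxed molecules of the two sides at ωB97X-D/def2-TZVP//B3LYP-D3(BJ)/def2-SVP in the gas phase.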